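Look at `[C@@H]1(c2onc(C)c2)CC[C@H](c2ccccc2)[N:3]1C.C[CH2:4][Br:8]>>Cc1cc([C@@H]2CC[C@H](c3ccccc3)[N@@+:3]2(C)[CH2:4]C)on1.[Br-:8]`: the forecaster thought of the lone pair of N3 attacking C4 from the rear, with bromide departing. The step is a halide displacement at carbon by a tertiary amine. Now read the drawing with me. N3 stands in a five-membered ring and carries a methyl group. One of its ring neighbours bears a phenyl group, and the other bears the isoxazole ring. N3-C4 forms and C4-Br8 breaks.

What should such a step cost you? The forecaster reasoned that two neutral partners become an ion pair, and it argued that nothing around them would ease the growing separation of charge. What would push the barrier up? The forecaster judged that the two substituted ring carbons and the methyl group would hem in the lone pair of N3. The methyl branch of the ethyl group was thought to add further repulsion. The forecaster assumed that the isoxazole ring would withdraw electron density and make N3 a weaker donor.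

What might pull the other way? The forecaster reasoned that bromide would be a good leaving group, and it thought that the five-membered ring would keep the lone pair fairly exposed. It also argued that the large polarizable substituents should stabilize the developing dipole.

And the transition state? The forecaster expected C4-Br8 to be strongly stretched, since only a stretched bond should make the charge-separated form favourable. It expected the groups around N3 to keep N3-C4 relatively long, short of complete bonding but clearly advanced.

Now you can turn to the calculation. OrbMol v2 (a neural network potential) produced both geometries and energies. For the energy, energies are gas-phase electronic energy, measured from the complex of the two partners, save where noted. How high is the step? The computation gives a 27.1 kcal/mol barrier. The blind forecast of 27.0 kcal/mol for the barrier lies 0.1 kcal/mol under the calculated value. The barrier is that of one starting conformer.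

How far have the two bonds changed at the transition state? Wiberg bond orders and charges are from GFN2-xTB. You read N3-C4 with a bond order of 0.33 at the saddle and C4-Br8 with a bond order of 0.55. And where has the charge gone? The substrate has given up charge at the saddle point, and the bromoethane has taken up charge at the saddle point.

Now the distances, with the breaking bond to begin. The optimised structures give C4-Br8 at 1.96 Å at the reactant end and a C4-Br8 distance of 2.49 Å at the transition state. The forecast of 2.55 Å for C4-Br8 is 0.06 Å longer than the calculated value. What about the forming bond? Here you find an N3-C4 distance of 1.51 Å at the product end and an N3-C4 distance of 2.01 Å at the transition state. The forecast of 2.10 Å for N3-C4 is 0.09 Å longer than the calculated value. The potential approximates ωB97M-V in def2-TZVPD.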